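`C[C:3](=[O:9])[C@H:2](c1ccncc1)[SiH3:4]>>C/[C:3]([O:9][SiH3:4])=[CH:2]/c1ccncc1`

`C[C:3](=[O:9])[C@H:2](c1ccco1)[SiH3:4]>>C/[C:3]([O:9][SiH3:4])=[CH:2]/c1ccco1`

The two reactions drawn here belong to one class: read from left to right, each is a 1,3-shift of a silyl group from carbon to oxygen.

The one change between the two structures is the ring on C2: the 4-pyridyl member carries a pyridine ring there, joined through the carbon opposite the ring nitrogen, and the 2-furyl member carries a furan ring, joined through a carbon next to the ring oxygen. The pyridine ring has six atoms, one of them nitrogen; the furan ring has five, one of them oxygen. The rest of the drawing is identical. Each reactant is a methyl ketone: C3 carries the methyl group and is double-bonded to O9, and its neighbour C2 holds a hydrogen, the ring and a silyl group whose silicon is Si4. In both reactions Si4-O9 forms and Si4-C2 breaks, so the silyl group moves from carbon to oxygen. C2-C3 rises to a double bond and C3-O9 drops to a single bond. The changed ring sits directly on C2, an atom that gives up a bond, and one atom away from C3. No bond of either ring forms or breaks. The products are silyl enol ethers, each with its ring on one end of the new double bond and the silyl ether oxygen on the other.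

One set of geometries, from B3LYP-D3(BJ)/def2-SVP, serves both levels; the barriers are told in electronic energy, in the gas phase; both members' barriers are counted from the reactant at its lowest located minimum; no lower barrier is named where the two lie within 1.0 kcal/mol.

The barriers at B3LYP-D3(BJ)/def2-SVP are 30.6 kcal/mol for the 4-pyridyl member and 32.5 kcal/mol for the 2-furyl member; the 4-pyridyl member's is the lower by 1.9 kcal/mol.

The 4-pyridyl member's barrier stands at 28.5 kcal/mol and the 2-furyl member's at 30.6 kcal/mol at B3LYP-D3(BJ)/def2-TZVP: the two lie 2.1 kcal/mol apart, and the 4-pyridyl member has the lower barrier.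

The 4-pyridyl member's barrier moves by -2.1 kcal/mol from B3LYP-D3(BJ)/def2-SVP to B3LYP-D3(BJ)/def2-TZVP, the 2-furyl member's by -1.9 kcal/mol; the gap, the 2-furyl member's barrier less the 4-pyridyl member's, goes from +1.9 kcal/mol to +2.1 kcal/mol: a move of 0.2 kcal/mol.

With 196 pairs of 185 reactions of this class counted, a barrier's move has a median size of 1.6 kcal/mol, a gap's move one of 0.4 kcal/mol, and eight of ten gaps move by no more than 0.7 kcal/mol; where the gap is called at B3LYP-D3(BJ)/def2-SVP, in 127 pairs, the order holds at B3LYP-D3(BJ)/def2-TZVP in 115, turns in none and is too close to call in 12; this pair is one of those counted.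

For a further pair of this class, the gap at B3LYP-D3(BJ)/def2-TZVP is estimated as the gap at B3LYP-D3(BJ)/def2-SVP, plus or minus 0.7 kcal/mol in eight cases of ten; a barrier by itself moves by 1.6 kcal/mol in the median, at least twice as far as a gap (0.4 kcal/mol); these numbers are on the change of level alone, not on how true either level is.

With 0.2 kcal/mol, the move of this pair's gap lies within the 0.7 kcal/mol that eight of ten keep; the pair's order holds: the 4-pyridyl member has the lower barrier at B3LYP-D3(BJ)/def2-SVP and at B3LYP-D3(BJ)/def2-TZVP.

How often such an estimate holds was counted on some computed cases of the class; for further cases it may hold less often.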